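In this case the forecaster could see the drawn structures, the bonds that change, the level and the medium, and no computed energy, length or bond order. The reactant `O=[S:3]1(=O)[CH2:7][CH:4]=[C:6](Oc2ccccc2)[CH2:9]1` is a five-membered ring containing a sulfur atom with two oxygens. In that ring S3 is bonded to the methylene carbons C7 and C9, a double bond joins C4 and C6, and the phenoxy group stands on C6. The products drawn are `O=[S:3]=O` and the diene `[CH2:7]=[CH:4][C:6](=[CH2:9])Oc1ccccc1`. Two bonds break in the same step, C7-S3 and C9-S3. C7-C4 and C6-C9 gain double-bond character, while C4-C6 drops to a single bond.

The forecaster reasoned that the barrier would come from two strong bonds to sulfur loosening before the conjugation of the diene had developed. The forecaster argued that the oxygen on C6 should feed electron density into the developing allylic fragment spanning C9, C6 and C4 as C9-S3 weakened. C9-S3 was therefore expected to stretch slightly further than C7-S3 at the saddle point. The forecaster judged that this effect should stay limited, with the oxygen on the central carbon of that fragment and away from its terminus. C7 was expected to behave as in the unsubstituted ring. Both carbon-sulfur bonds should stretch clearly past a normal single bond. The forecaster pictured one concerted motion, and it concluded that the transition state would be central, neither early nor late.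

The optimised reactant has C7-S3 measuring 1.84 Å at the reactant end of the path and C9-S3 measuring 1.84 Å. The saddle point between the ring and the fragments carries a single imaginary frequency of 281i cm-1. At the methylene end on C7, the optimised structure has C7-S3 measuring 2.42 Å at the transition state, and the forecast of 2.30 Å for C7-S3 is 0.12 Å shorter than the calculated value and counts as a hit. The other carbon-sulfur bond stands with C9-S3 measuring 2.11 Å, and the forecast of 2.40 Å for C9-S3 is 0.29 Å longer than the calculated value. The blind forecast that C9-S3 would stretch further than C7-S3 does not hold.

Turning from distances to the electrons, the bond orders are of Wiberg's kind, in the IAO basis and the charges are IAO charges, at B3LYP-D3(BJ)/def2-SVP. The bond order of C9-S3 at the transition state, 0.48, is larger than that of C7-S3, 0.30. Within the carbon chain of the emerging diene, the same structure has a C7-C4 bond order of 1.42 at the transition state, a C6-C9 bond order of 1.23 and a C4-C6 bond order of 1.42. On sulfur the calculation sets 1.92 e on S3 at the reactant end of the path beside 1.53 e on S3 at the transition state. The methylene carbon next to C4 has -0.43 e on C7 at the reactant end of the path and -0.29 e on C7 at the transition state. Its counterpart next to C6 has -0.45 e on C9 at the reactant end of the path and -0.39 e on C9 at the transition state.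

How far has each bond come at the saddle point? C7-S3 stands at 60% of its change in bond order, and C9-S3 stands at 40% of its change in bond order. Of the stretching of the two breaking bonds in the imaginary mode, C7-S3 makes up 61%. At the transition state, C7-S3 is further along than C9-S3. On average the two breaking bonds stand at 50% of their change in bond order at the transition state. The path has a single stage. The blind forecast that the transition state would be central holds: the saddle point is central.

What remains is the energy of this motion. For that, the level is M06-2X/def2-TZVP//B3LYP-D3(BJ)/def2-SVP in the gas phase and the energies are given in enthalpy, unless something else is named; a barrier is counted from the minimum at the reactant end of the path. The step carries a reaction energy of 13.7 kcal/mol in enthalpy between the minima at the two ends of the path at M06-2X/def2-TZVP//B3LYP-D3(BJ)/def2-SVP in the gas phase. With the saddle point and the minima on both sides kept as optimised at B3LYP-D3(BJ)/def2-SVP, the barrier in enthalpy above the minimum at the reactant end of the path in the gas phase comes to 14.8 kcal/mol at B3LYP-D3(BJ)/def2-SVP, 26.0 kcal/mol at M06-2X/6-31G(d), 28.7 kcal/mol at PBE0-D3(BJ)/def2-TZVP, 30.7 kcal/mol at ωB97X-D/def2-TZVP and 28.8 kcal/mol at M06-2X/def2-TZVP. The blind forecast of 33.0 kcal/mol for the barrier in enthalpy above the minimum at the reactant end of the path at M06-2X/def2-TZVP//B3LYP-D3(BJ)/def2-SVP in the gas phase lies 4.2 kcal/mol over the calculated value.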